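Which bonds have to be made and which broken in `C=CC[N+:9](=[CH2:8])[O-:3].C1[CH:4]=[CH:2]1>>C=CC[N:9]1[CH2:8][C@@H:4]2C[C@@H:2]2[O:3]1`? The step drawn here, read from left to right, is a 1,3-dipolar cycloaddition of a nitrone to an alkene. Two bonds have to be made, C8-C4 and O3-C2, and none is broken outright. What changes besides? C8-N9 drops to a single bond and C4-C2 drops to a single bond, while N9-O3 is drawn single on both sides of the arrow.

Now meet the two molecules. On the left you have the nitrone `C=CC[N+:9](=[CH2:8])[O-:3]`, with its three reacting atoms in a row: C8, N9, O3. C8 is a methylene end carrying two hydrogens and doubly bonded to N9. N9 carries the formal positive charge and, as its third substituent, an allyl group, whose carbon-carbon double bond lies outside the labelled atoms and stays as drawn. O3 is terminal, bonded to N9 alone, and carries the formal negative charge. The partner is cyclopropene, `[CH:2]1=[CH:4]C1`. What does it offer? It offers C4 and C2, the two doubly bonded ring carbons, each carrying one hydrogen and each joined to the ring's third carbon, a methylene group that takes no part in the bond changes. Which atom goes to which? C8 goes to C4, and O3 goes to C2. The transition state of this step is exo, and at that saddle point the reacting atoms form a ring of five atoms.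

What is new in the product `C=CC[N:9]1[CH2:8][C@@H:4]2C[C@@H:2]2[O:3]1`? A ring closed through C8-C4 and O3-C2 runs N9, C8, C4, C2, O3 and shares C4-C2 with the three-membered carbon ring; both formal charges are gone, and N9 keeps the allyl group.

Electronic energies in the gas phase, barriers from the complex of the two partners; both levels on geometries from B3LYP-D3(BJ)/def2-SVP. From the separated molecules this step's barrier at B3LYP-D3(BJ)/def2-SVP reads 0.1 kcal/mol; they first bind to a complex 4.9 kcal/mol below them, and from that complex the barriers here are counted. The depth of the complex is no sharp number here: in a double-zeta basis close partners borrow each other's basis functions, and that lowers both the complex and the transition state by a few kcal/mol against the separated molecules. The barrier of this step: 5.0 kcal/mol at B3LYP-D3(BJ)/def2-SVP; 7.0 kcal/mol at B3LYP-D3(BJ)/def2-TZVP; the move, +2.0 kcal/mol. The class's own record, 386 steps computed alike: a median move of +2.5 kcal/mol, eight of ten from +1.7 kcal/mol to +3.1 kcal/mol: this step lies inside that span. In eight of ten or more of these steps the class's median, added to the barrier at B3LYP-D3(BJ)/def2-SVP, gave the barrier at B3LYP-D3(BJ)/def2-TZVP to within 0.8 kcal/mol: on a next step of the class computed alike allow for that much. On this step itself 5.0 kcal/mol with the median added gives 7.5 kcal/mol, 0.5 kcal/mol from the 7.0 kcal/mol at B3LYP-D3(BJ)/def2-TZVP: within that allowance; taken as it is, the barrier at B3LYP-D3(BJ)/def2-SVP misses that at B3LYP-D3(BJ)/def2-TZVP by 2.0 kcal/mol; this step is one of the 386 steps counted.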